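Let us read the drawing on the board: `O=C([C@@H]1C[C@@H:9]2[CH:1]=[CH:2][C@H:3]1[C:8](=O)[O:5]2)C(F)(F)F>>O=[C:8]=[O:5].O=C([C@@H]1C[CH:9]=[CH:1][CH:2]=[CH:3]1)C(F)(F)F`. C3 is bonded to the carbonyl carbon C8 and to the ring carbon that bears the trifluoroacetyl group. C9 is bonded to the ring oxygen O5 and to a ring methylene. Three bridges of two atoms each join C3 and C9: C8 with O5, C2 with C1, and the pair that holds the trifluoroacetyl group. Two bonds break, C3-C8 and C9-O5. O5-C8 rises to a double bond, and that bridge leaves as carbon dioxide, `O=C=O`. C3-C2 rises to a double bond, C1-C9 rises to a double bond, and C2-C1 drops to a single bond. The carbocycle that remains, `O=C([C@H]1C=CC=CC1)C(F)(F)F`, has six ring atoms and still carries the trifluoroacetyl group. As drawn, from left to right, this step is a retro-Diels-Alder loss of carbon dioxide from the bicyclic adduct of a 2-pyrone and an alkene.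

The saddle point and the minima on both sides are optimised at B3LYP-D3(BJ)/def2-SVP in the gas phase, and each further level in this discussion is a single point on those geometries. How high is the barrier for this step? And how far does that number differ from one level to another? Unless something else is named, barriers are counted from the reactant at its lowest located minimum and given in electronic energy, in the gas phase, at B3LYP-D3(BJ)/def2-SVP.

We take the levels one functional at a time, and within a functional one basis set after another. To begin, from B3LYP-D3(BJ)/def2-SVP to M06-2X/6-311+G(d,p)//B3LYP-D3(BJ)/def2-SVP the barrier, counted from the reactant at its lowest located minimum, rises by 7.0 kcal/mol; both barriers are in electronic energy in the gas phase. Staying with the same functional, from B3LYP-D3(BJ)/def2-SVP to M06-2X/6-31G(d)//B3LYP-D3(BJ)/def2-SVP the barrier, counted from the reactant at its lowest located minimum, rises by 9.5 kcal/mol; both barriers are in electronic energy in the gas phase. With the third basis set of that functional, from B3LYP-D3(BJ)/def2-SVP to M06-2X/def2-TZVP//B3LYP-D3(BJ)/def2-SVP the barrier, counted from the reactant at its lowest located minimum, rises by 7.5 kcal/mol; both barriers are in electronic energy in the gas phase. We then turn to a different functional, where from B3LYP-D3(BJ)/def2-SVP to PBE0-D3(BJ)/def2-SVP//B3LYP-D3(BJ)/def2-SVP the barrier, counted from the reactant at its lowest located minimum, rises by 5.2 kcal/mol; both barriers are in electronic energy in the gas phase. To close the round, from B3LYP-D3(BJ)/def2-SVP to ωB97X-D/def2-TZVP//B3LYP-D3(BJ)/def2-SVP the barrier, counted from the reactant at its lowest located minimum, rises by 4.8 kcal/mol; both barriers are in electronic energy in the gas phase.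

And the barriers themselves? In the same order of levels, on the geometries optimised at B3LYP-D3(BJ)/def2-SVP, the saddle point's and those of the minima on both sides, the barrier in electronic energy above the reactant at its lowest located minimum in the gas phase comes to 31.6 kcal/mol at B3LYP-D3(BJ)/def2-SVP, 38.6 kcal/mol at M06-2X/6-311+G(d,p), 41.1 kcal/mol at M06-2X/6-31G(d), 39.1 kcal/mol at M06-2X/def2-TZVP, 36.8 kcal/mol at PBE0-D3(BJ)/def2-SVP and 36.4 kcal/mol at ωB97X-D/def2-TZVP.

What do the two sides of the step look like in energy, as separate molecules? We start the column on the board with a reaction energy of -3.1 kcal/mol at B3LYP-D3(BJ)/def2-SVP in the gas phase, in electronic energy, between the separate, relaxed molecules of the two sides. Beneath it we write a reaction energy of -2.7 kcal/mol at M06-2X/6-311+G(d,p)//B3LYP-D3(BJ)/def2-SVP in the gas phase, in electronic energy, between the separate, relaxed molecules of the two sides. Then comes a reaction energy of 3.4 kcal/mol at M06-2X/6-31G(d)//B3LYP-D3(BJ)/def2-SVP in the gas phase, in electronic energy, between the separate, relaxed molecules of the two sides. The next line holds a reaction energy of -3.6 kcal/mol at M06-2X/def2-TZVP//B3LYP-D3(BJ)/def2-SVP in the gas phase, in electronic energy, between the separate, relaxed molecules of the two sides. We add a reaction energy of 4.1 kcal/mol at PBE0-D3(BJ)/def2-SVP//B3LYP-D3(BJ)/def2-SVP in the gas phase, in electronic energy, between the separate, relaxed molecules of the two sides. The column ends with a reaction energy of -6.0 kcal/mol at ωB97X-D/def2-TZVP//B3LYP-D3(BJ)/def2-SVP in the gas phase, in electronic energy, between the separate, relaxed molecules of the two sides.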